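How high is the barrier of this step, and how long is the forming bond at the transition state?

Begin with what the forecaster could see, and what not. It saw the structures, the bonds that change, the level and the medium, and it saw no number of the calculation. The step in front of it was this one: `O=c1n([n:3](c2ccccc12)[CH2:7])Cc1c(F)cc(Br)cc1.O(C([CH:9]=[CH2:4])=O)C>>O=C(OC)[CH:9][CH2:4][CH2:7][n:3]1c2ccccc2c(n1Cc1c(F)cc(Br)cc1)=O`.

The change drawn is an attack of a carbon radical on an alkene bearing an acceptor group.

Read the drawing slowly. C7 is a methylene carbon bonded to N3 of the ring system. In the acrylate, C4 and C9 are joined by a double bond, and C9 carries the ester group. In the product C7 is bonded to C4, C4-C9 drops to a single bond, and the radical centre stands on C9.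

The forecaster reasoned that the lone pair on N3 would raise the singly occupied orbital of C7, so C7 should behave as a nucleophilic radical. It thought that the acceptor orbital of the acrylate had a large coefficient on C4. It reasoned that this polar match should lower the barrier. The forecaster argued that a pi bond traded for a stronger sigma bond should make the step clearly exothermic. It inferred an early transition state with the forming C7-C4 bond long. The forecaster pictured the two partners held together by a weak attraction. It reasoned that part of that attraction would be given up at the saddle point, and it expected that cost to add to the barrier.

Now to the calculation.

The origin of the structures and energies is a neural network potential, OrbMol v2.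

Barriers count from the complex of the two partners, as gas-phase electronic energy.

Take the height of the climb. The calculation gives a 5.7 kcal/mol barrier. The barrier starts from a single arrangement and conformer of the partners, and a lower one may exist.

The blind forecast of 7.0 kcal/mol for the barrier lay 1.3 kcal/mol too high.

For the step as a whole, the computed figure is a reaction energy of -21.5 kcal/mol from start to end of the path.

Next, the double bond of the acrylate. The three structures show a C4-C9 length of 1.32 Å at the path's reactant end, C4-C9 at 1.36 Å in the transition state and C4-C9 at 1.48 Å at the end of the path.

N3-C7 is drawn as a single bond on both sides. The calculation gives N3-C7 measuring 1.36 Å at the start of the path, N3-C7 at 1.37 Å at the saddle point and N3-C7 at 1.46 Å at the end of the path.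

That leaves the new bond. The product has a C7-C4 distance of 1.54 Å at the path's end, and the computed saddle point has C7-C4 measuring 2.27 Å in the transition structure.

The forecast of 2.30 Å for C7-C4 came out 0.03 Å too long. The potential was built to copy ωB97M-V/def2-TZVPD.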